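Note to self, the step to come back to: `CC(=O)O[C:8]1=[CH:4][CH2:5][N:9]=[N:6][C@@H:7]1C>>CC(=O)O/[C:8]([CH:4]=[CH2:5])=[CH:7]\C.[N:9]#[N:6]`.

Left side, as drawn: a six-membered ring holding two nitrogens, N6 and N9, joined by a double bond. C7, bonded to N6, carries a methyl group. C5, bonded to N9, is a bare methylene with nothing beyond its two hydrogens. C8 carries the acetoxy group through oxygen and is double-bonded to C4, which bears one hydrogen. C8 is also the ring neighbour of C7, so the acetoxy group stands one atom along from a carbon that has to give up nitrogen. Comparing the two sides, C5-N9 and C7-N6 break, C4-C8 drops to a single bond, C5-C4 and C8-C7 each rise to a double bond, and N6-N9 rises to a triple bond. As drawn, from left to right, this step is a retro-Diels-Alder loss of dinitrogen from a 3,6-dihydropyridazine to a diene.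

The saddle point and the minima on both sides were optimised at B3LYP-D3(BJ)/def2-SVP, and each other level below is a single point on those geometries. One convention for these notes: what follows is electronic energy at B3LYP-D3(BJ)/def2-SVP in the gas phase wherever nothing else is named, with each barrier counted from the reactant at its lowest located minimum. Two questions to keep open. How high is this saddle point at each level? And how far does the energy of the whole step differ from one level to the next?

Shifts come ahead of barriers, one functional after another. Going from B3LYP-D3(BJ)/def2-SVP to B3LYP/6-31G(d)//B3LYP-D3(BJ)/def2-SVP, in electronic energy in the gas phase, moves the barrier, counted from the reactant at its lowest located minimum, by 0.9 kcal/mol, which counts as about the same. Next, going from B3LYP-D3(BJ)/def2-SVP to PBE0-D3(BJ)/def2-TZVP//B3LYP-D3(BJ)/def2-SVP, in electronic energy in the gas phase, raises the barrier, counted from the reactant at its lowest located minimum, by 2.3 kcal/mol. For the remaining level, going from B3LYP-D3(BJ)/def2-SVP to ωB97X-D/def2-TZVP//B3LYP-D3(BJ)/def2-SVP, in electronic energy in the gas phase, raises the barrier, counted from the reactant at its lowest located minimum, by 3.9 kcal/mol.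

Now the barriers themselves, in the same order. The starting value is a barrier of 8.4 kcal/mol in electronic energy above the reactant at its lowest located minimum at B3LYP-D3(BJ)/def2-SVP in the gas phase. Beside it stands a barrier of 7.5 kcal/mol in electronic energy above the reactant at its lowest located minimum at B3LYP/6-31G(d)//B3LYP-D3(BJ)/def2-SVP in the gas phase. Then comes a barrier of 10.7 kcal/mol in electronic energy above the reactant at its lowest located minimum at PBE0-D3(BJ)/def2-TZVP//B3LYP-D3(BJ)/def2-SVP in the gas phase. The list closes with a barrier of 12.2 kcal/mol in electronic energy above the reactant at its lowest located minimum at ωB97X-D/def2-TZVP//B3LYP-D3(BJ)/def2-SVP in the gas phase.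

Second question: what separates the ring from the open diene and the dinitrogen? The starting value here is a reaction energy of -32.7 kcal/mol in electronic energy between the separate, relaxed molecules of the two sides at B3LYP-D3(BJ)/def2-SVP in the gas phase. Beside it stands a reaction energy of -35.6 kcal/mol in electronic energy between the separate, relaxed molecules of the two sides at B3LYP/6-31G(d)//B3LYP-D3(BJ)/def2-SVP in the gas phase. Then comes a reaction energy of -29.2 kcal/mol in electronic energy between the separate, relaxed molecules of the two sides at PBE0-D3(BJ)/def2-TZVP//B3LYP-D3(BJ)/def2-SVP in the gas phase. The list closes with a reaction energy of -35.8 kcal/mol in electronic energy between the separate, relaxed molecules of the two sides at ωB97X-D/def2-TZVP//B3LYP-D3(BJ)/def2-SVP in the gas phase.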